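Let us put the step on the board: `C[C:6](=O)[O:3]/[C:2](C)=[C:9](/OC(F)(F)F)[C:7](C(F)(F)F)=[O:8]>>C[C:6](=O)[O:8]/[C:7](C(F)(F)F)=[C:9](/OC(F)(F)F)[C:2](C)=[O:3]`.

The forecaster pictured the acetyl carbon C6 as roughly tetrahedral and held by O3 and O8 at once. That arrangement would run through C2, C9 and C7.

The step drawn here, read from left to right, is a 1,5-shift of an acyl group between the two oxygens of an enol ester of a 1,3-dicarbonyl compound.

Let us read what is drawn. On the left the acetyl group is bound to O3. C2 carries a methyl group and is double-bonded to C9. C9 carries the trifluoromethoxy group. C7 carries the trifluoromethyl group and is double-bonded to O8. On the right the acetyl group is bound to O8, and the double bonds have moved. O8-C6 forms and O3-C6 breaks. C2-O3 rises to a double bond and O8-C7 drops to a single bond. C7-C9 rises to a double bond and C9-C2 drops to a single bond.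

What should such a step cost? The forecaster reasoned that the bond lost and the bond made were both carbon-oxygen bonds to the same carbon. The forecaster argued that the step should be close to even in bond count. The forecaster reasoned that the barrier would come from the cyclic transition state, from lost conjugation and from stretching two bonds at once. The forecaster argued that the trifluoromethoxy group on C9 would make O8 slightly less nucleophilic and would add a little to the barrier. It thought the cyclic geometry would be comfortable.

The two ends of the drawing should differ too. The forecaster judged that the trifluoromethyl group would make the carbonyl at C7 unfavourable. It reasoned that moving the carbonyl to the methyl-bearing C2 should make the product somewhat more stable. From that the forecaster inferred an early transition state, with O3-C6 shorter than O8-C6 at that point. The forecaster guessed a figure for the barrier and a length for each of the two partial bonds to C6.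

Now the calculation takes over, and we fix the convention on the board: the level is M06-2X/def2-TZVP//B3LYP-D3(BJ)/def2-SVP in the gas phase and the energies are given in electronic energy, unless something else is named; a barrier is counted from the minimum at the reactant end of the path. How high does the step stand? The calculation gives a barrier of 18.6 kcal/mol in electronic energy above the minimum at the reactant end of the path at M06-2X/def2-TZVP//B3LYP-D3(BJ)/def2-SVP in the gas phase. The blind forecast of 27.0 kcal/mol for the barrier in electronic energy above the minimum at the reactant end of the path at M06-2X/def2-TZVP//B3LYP-D3(BJ)/def2-SVP in the gas phase came out 8.4 kcal/mol too high. The second energy on the board is a 1.2 kcal/mol reaction energy in electronic energy between the minima at the two ends of the path at M06-2X/def2-TZVP//B3LYP-D3(BJ)/def2-SVP in the gas phase.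

Now we draw the saddle point. The optimised structure at the transition state has a single imaginary frequency of 359i cm-1, and the path has a single stage. Looking along that mode, of the stretching of the two forming and breaking bonds in the imaginary mode, O8-C6 makes up 49%.

We start with the bond that must go. Our opening entry is O3-C6 at 1.40 Å at the reactant end of the path. Then comes O3-C6 at 1.82 Å at the transition state. The forecast of 1.90 Å for O3-C6 came out 0.08 Å too long, which counts as a hit.

Now the bond that must form, read from the other end. The path closes with O8-C6 at 1.41 Å at the product end of the path. Back at the transition state we find O8-C6 at 1.79 Å at the transition state. The forecast of 2.02 Å for O8-C6 came out 0.23 Å too long. O8-C6 at the transition state, 1.79 Å, and O3-C6, 1.82 Å, are about the same.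

To follow the progress of the bonds we need a measure: bond orders are Wiberg bond orders in the IAO basis and charges are IAO charges, at B3LYP-D3(BJ)/def2-SVP. Around C6 we have an O8-C6 bond order of 0.42 at the transition state and an O3-C6 bond order of 0.40. The carbon-carbon bonds of the chain show a C7-C9 bond order of 1.36 and a C9-C2 bond order of 1.25. Its two carbon-oxygen bonds show a C2-O3 bond order of 1.47 and an O8-C7 bond order of 1.43.

The charges go up in pairs. For the acyl carbon we set C6 with a charge of 0.54 e at the reactant end of the path beside C6 with a charge of 0.55 e at the transition state. For the oxygen that starts out bound to it we set O3 with a charge of -0.33 e at the reactant end of the path beside O3 with a charge of -0.39 e at the transition state. For the carbonyl oxygen we set O8 with a charge of -0.37 e at the reactant end of the path beside O8 with a charge of -0.38 e at the transition state.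

Now we turn those bond orders into a distance covered. O8-C6 has covered 45% of the way to its product bond order, and O3-C6 has covered 58% of the way to its product bond order. On average the two forming and breaking bonds stand at 52% of their change in bond order. We also note a synchronicity of 0.87 at the transition state. As for the look of the saddle point, the blind forecast that the transition state would be early does not hold: this is a central transition state.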